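In the step `COC(OC)[CH2:3][N+:5]#[C-:9]>>COC(OC)[CH2:3][C:9]#[N:5]`, the methylene carbon C3 has as neighbours a carbon bearing two methoxy groups and one hydrogen and, on the reactant side, the nitrogen N5 of an isocyano group. The step drawn here, read from left to right, is a rearrangement of an isocyanide to a nitrile. The reactant, `[C-:9]#[N+:5][CH2:3]C(OC)OC`, has N5 bonded to C3 and triply bonded to the terminal carbon C9, with a formal positive charge on N5 and a formal negative charge on C9. The product, `COC([CH2:3][C:9]#[N:5])OC`, has C9 bonded to C3 and triply bonded to the terminal nitrogen N5, and neither atom bears a formal charge. Three of its carbons form an unbranched chain that ends in the cyano group. On the product side, the new bond is C3-C9; the bond that is gone is C3-N5. One set of geometries, optimised at B3LYP-D3(BJ)/def2-SVP, serves both levels; by reaction energy is meant the difference between the reactant and the product, each at its lowest located minimum; the energies are electronic, in the gas phase. At B3LYP-D3(BJ)/def2-SVP this step's reaction energy is -20.6 kcal/mol; at ωB97M-V/def2-TZVP it is -20.9 kcal/mol; the shift is -0.3 kcal/mol. Within the class, over 192 counted steps, shifts run from -0.6 kcal/mol to -0.3 kcal/mol in eight cases of ten, with a median of -0.5 kcal/mol; this step, one of those counted, lies at the upper end of that span. As to a further step of the class, the class's rule gives its reaction energy at ωB97M-V/def2-TZVP as the one at B3LYP-D3(BJ)/def2-SVP less 0.5 kcal/mol, allowing 0.2 kcal/mol, as far as that span reaches from the median; such a margin covers the move from one level to the other and says nothing of the error left at the second. Applied to this step, the rule turns -20.6 kcal/mol into -21.1 kcal/mol (less 0.5 kcal/mol), where ωB97M-V/def2-TZVP gives -20.9 kcal/mol, a gap of 0.2 kcal/mol, inside the margin.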